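`C[C@@H:1]1[CH:8]=[C:3](C2CC2)[CH2:2][N:9]=[N:5]1`

Question: what does exchanging the cyclopropyl group on C3 for a trifluoroacetyl group do to the barrier for loss of dinitrogen from this ring?

Both reactants, `C[C@@H:1]1[CH:8]=[C:3](C2CC2)[CH2:2][N:9]=[N:5]1` and `C[C@@H:1]1[CH:8]=[C:3](C(=O)C(F)(F)F)[CH2:2][N:9]=[N:5]1`, are six-membered rings that hold a nitrogen-nitrogen double bond. C1 carries a methyl group and is bonded to N5. C2 is a methylene carbon bonded to N9. C1-N5 and C2-N9 are the two bonds that break, and the carbon chain leaves as the diene `[CH2:2]=[C:3](/[CH:8]=[CH:1]\C)C1CC1` or `[CH2:2]=[C:3](/[CH:8]=[CH:1]\C)C(=O)C(F)(F)F`. The varied group sits on C3, which is doubly bonded to C8 and singly bonded to C2. Neither breaking bond touches C3: the group stands next to C2, an atom that loses its bond to N9.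

From the structures alone, the forecaster reasoned that the cyclopropyl group would leave the electronic picture of the ring essentially unchanged. The forecaster thought the trifluoroacetyl group would be strongly electron withdrawing and would conjugate with the double bond between C8 and C3. It reasoned that the emerging diene should accommodate such an acceptor carbonyl better at the transition state. The forecaster expected the trifluoroacetyl member to have the lower barrier. The forecaster also reasoned that the gap should be small since the group stands one atom removed from the breaking bonds.

What follows is electronic energy at ωB97M-V/def2-TZVP on geometries from B3LYP-D3(BJ)/def2-SVP in the gas phase wherever nothing else is named, with each barrier counted from the reactant at its lowest located minimum. The blind forecast that the trifluoroacetyl member would have the lower barrier holds: the barrier in electronic energy above the reactant at its lowest located minimum at ωB97M-V/def2-TZVP//B3LYP-D3(BJ)/def2-SVP in the gas phase for the trifluoroacetyl member, 16.2 kcal/mol, is lower than that for the cyclopropyl member, 18.6 kcal/mol. Now the gap. The blind forecast of 1.5 kcal/mol for the gap by which the trifluoroacetyl member would lie below the other, both barriers taken in electronic energy above the reactant at its lowest located minimum at ωB97M-V/def2-TZVP//B3LYP-D3(BJ)/def2-SVP in the gas phase, came out 0.9 kcal/mol too small, which counts as a hit. In the calculation, the barrier in electronic energy above the reactant at its lowest located minimum at ωB97M-V/def2-TZVP//B3LYP-D3(BJ)/def2-SVP in the gas phase of the cyclopropyl member lies 2.4 kcal/mol above that of the trifluoroacetyl member.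

What do the two transition states look like, bond by bond? Bond orders are Wiberg bond orders in the IAO basis, at B3LYP-D3(BJ)/def2-SVP. The next bond to ask about is C2-N9, at the atom beside the group. C2-N9 at the transition state of the trifluoroacetyl member, 1.72 Å, is shorter than that bond at the transition state of the cyclopropyl member, 1.89 Å. In terms of progress, the share of its change in bond order that C2-N9 has made at the transition state of the cyclopropyl member, 43%, is larger than that at the transition state of the trifluoroacetyl member, 32%.

The other breaking bond is C1-N5, at the carbon that carries the methyl group. C1-N5 at the transition state of the trifluoroacetyl member, 1.97 Å, is longer than that bond at the transition state of the cyclopropyl member, 1.84 Å. Its progress reads the same way in the optimised structures: the share of its change in bond order that C1-N5 has made at the transition state of the trifluoroacetyl member, 49%, is larger than that at the transition state of the cyclopropyl member, 41%.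

Each member's two breaking bonds can also be set against each other. C2-N9 at the transition state of the cyclopropyl member, 1.89 Å, is longer than C1-N5, 1.84 Å, and C2-N9 and C1-N5 are about equally far along at the transition state of the cyclopropyl member. For the other member, C1-N5 at the transition state of the trifluoroacetyl member, 1.97 Å, is longer than C2-N9, 1.72 Å. As for the position along the path, the transition state is central in both members.

Now the end of the step, with the diene and dinitrogen apart. Here the reaction energy in electronic energy between the separate, relaxed molecules of the two sides at ωB97M-V/def2-TZVP//B3LYP-D3(BJ)/def2-SVP in the gas phase for the cyclopropyl member, -31.7 kcal/mol, is higher than that for the trifluoroacetyl member, -33.1 kcal/mol. For comparison, the barrier in electronic energy above the reactant at its lowest located minimum at B3LYP-D3(BJ)/def2-SVP in the gas phase for the cyclopropyl member, 14.3 kcal/mol, is higher than that for the trifluoroacetyl member, 12.0 kcal/mol.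

Does the C1-N5 distance at the transition state go along with the barrier here?

In this pair the lower barrier in electronic energy above the reactant at its lowest located minimum at ωB97M-V/def2-TZVP//B3LYP-D3(BJ)/def2-SVP in the gas phase goes with the longer C1-N5 distance at the transition state.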